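Start with what hangs on the reacting atoms in the drawing: `c1cncc(-c2ccc([C:10]3=[CH:5][C:2](=[O:3])[C:7](=[O:1])[O:9]3)cc2)c1>>c1cncc(-c2ccc([C:10]([CH:5]=[C:2]=[O:3])=[O:9])cc2)c1.[C-:7]#[O+:1]`. As drawn, from left to right, this step is a loss of carbon monoxide from a furan-2,3-dione to an alpha-oxoketene. The reactant has a five-membered ring of four carbons and one oxygen, running C10, C5, C2, C7, O9 and back to C10. C10 bears the one large substituent, a benzene ring that carries a pyridine ring at its para position, joined through a carbon meta to the pyridine nitrogen. None of the bonds in these two outer rings changes. C5, next to C10, bears one hydrogen and shares the ring's carbon-carbon double bond with C10. C2 is a ketone carbon bearing O3. Its neighbour C7 is a second carbonyl carbon, bearing O1 and bonded to the ring oxygen O9, so the two carbonyl groups stand side by side in the ring. Two bonds break, and both are at C7: O9-C7 and C7-C2. That opens the ring and releases C7 with O1 as carbon monoxide. C7-O1 is a double bond in the reactant and a triple bond in carbon monoxide, drawn with a negative charge on C7 and a positive charge on O1. In the open chain, O9-C10 rises to a double bond, which makes C10 a ketone carbon bearing O9, the aryl group and C5. C5-C10 drops to a single bond and C2-C5 rises to a double bond, leaving C2 as the ketene carbon, doubly bonded to both C5 and O3. Gas phase, electronic energies, barriers from the reactant at its lowest located minimum; the geometries come from B3LYP-D3(BJ)/def2-SVP. -3.1 kcal/mol: by so much this step's barrier moves from B3LYP-D3(BJ)/def2-SVP, 28.6 kcal/mol, to B3LYP-D3(BJ)/def2-TZVP, 25.5 kcal/mol. Its class, 219 steps computed alike, has a median of -3.4 kcal/mol for that change, with eight of ten from -4.3 kcal/mol to -2.9 kcal/mol: this step lies inside that span. For a next step of this class computed alike: add the class's median to the barrier at B3LYP-D3(BJ)/def2-SVP and allow for 0.9 kcal/mol: so near the sum came to the barrier at B3LYP-D3(BJ)/def2-TZVP in eight of ten or more of these steps. For this step the sum is 25.2 kcal/mol and the barrier at B3LYP-D3(BJ)/def2-TZVP 25.5 kcal/mol: 0.3 kcal/mol apart, within the allowance.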